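The forecaster could see the structures and the bonds that change, and it could see no number of the calculation. We draw what it saw on the board: `C(CC[N:7](Cn1nc(-c2cc3ccccc3oc2=O)oc1=S)CCC[CH2:6][Br:1])C>>o1c2c(cc(c1=O)-c1nn(c(=S)o1)C[N+:7]1([CH2:6]CCC1)CCCC)cccc2.[Br-:1]`. What happens here is a displacement of bromide by an amine of the same chain, which closes a ring. On the left, N7 carries a butyl group, a methylene bridge to a ring nitrogen of the heterocycle, and a four-carbon chain with Br1 on its terminal carbon C6. On the right we have a five-membered ring with a positive nitrogen, and beside it a bromide anion. N7-C6 forms and C6-Br1 breaks, and one neutral molecule gives a cation and an anion.

The forecaster reasoned that charge must separate, and that this should push the barrier up. It expected the transition state to lie late. It expected the five-membered closure to lower the barrier. The forecaster thought the large substituents could also stabilise the departing bromide. Against that, it reasoned that the methylene bridge should make N7 a weaker nucleophile, and that this should raise the barrier. The forecaster argued from normal bond lengths for the geometry: the breaking bond should be stretched past its normal length, and the forming bond should remain longer than the finished ammonium bond. The forecaster concluded with one figure for the barrier and one length for each of the two bonds.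

Now we turn to the calculation. The neural network potential OrbMol v2 produced coordinates and energies. Gas-phase free energy (low modes treated after Grimme, 298 K, 1 atm) is meant, counted from the path's first minimum, except where stated.

How high is the step? The calculation arrives at a barrier that comes to 24.3 kcal/mol. The blind guess of 25.0 kcal/mol for the barrier came out 0.7 kcal/mol too high. Next on the board goes a reaction energy of 11.0 kcal/mol between the minima at either end, where the products lie together as an ion pair. One starting conformer underlies the barrier.

Now we look at the two changing bonds in the saddle-point structure. Wiberg bond orders stem from GFN2-xTB. There we read a bond order of 0.32 for N7-C6 in the transition structure and a bond order of 0.54 for C6-Br1.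

Let us write the lengths beside them, taking the breaking bond first. In the reactant we find a C6-Br1 length of 1.96 Å at the reactant end of the path. At the transition state we find C6-Br1 measuring 2.55 Å in the transition state. The guess of 2.55 Å for C6-Br1 was right to the printed digit.

For the other bond, the product gives us N7-C6 measuring 1.54 Å at the product end. Back at the transition state we find an N7-C6 distance of 2.06 Å at the saddle point. The forecast of 2.02 Å for N7-C6 proved 0.04 Å too short. The potential approximates ωB97M-V in def2-TZVPD. The uphill reaction energy belongs to the gas phase. A polar solvent stabilises the ammonium and bromide ions, and there such a ring closure runs downhill.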